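Which bonds have to be made and broken in `Br[C:7]([CH:8]=[CH2:2])=[CH2:6].COC[CH:5]=[S:4]>>COC[C@@H:5]1[CH2:2][CH:8]=[C:7](Br)[CH2:6][S:4]1`, named by their atom labels?

The step drawn here, read from left to right, is a hetero-Diels-Alder reaction of a diene with a thiocarbonyl compound.

C2-C5 and C6-S4 are the two new bonds, and neither has a counterpart on the reactant side. The left side holds two molecules. The diene is a chain of four carbons: the methylene end C6 is double-bonded to C7, C7 carries bromine and is singly bonded to C8, and C8 bears one hydrogen and is double-bonded to the methylene end C2. The thiocarbonyl compound has C5 double-bonded to S4, and C5 also carries one hydrogen and a methoxymethyl group. The right side holds one molecule, a six-membered ring of S4, C5, C2, C8, C7 and C6, with sulfur as its heteroatom. What is lost is double-bond character: C2-C8 drops to a single bond, C7-C6 drops to a single bond, and C5-S4 drops to a single bond. C8-C7 rises to a double bond, the one double bond of the ring, with the bromine on C7. C5 is a stereocentre in the product, drawn as one configuration and bearing the methoxymethyl group, while C2 and C6 are ring methylene carbons.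

The two levels differ in how the energy is computed, not in the structures: the geometries are those of B3LYP-D3(BJ)/def2-SVP; reaction energies are differences between the separate, relaxed molecules of the two sides; electronic energies in the gas phase are used throughout. For this step the calculation gives a reaction energy of -46.2 kcal/mol at B3LYP-D3(BJ)/def2-SVP and of -40.5 kcal/mol at B3LYP-D3(BJ)/def2-TZVP, a shift of +5.7 kcal/mol. Among the 160 steps counted for this class, the median shift is +5.4 kcal/mol, with eight of ten between +4.4 kcal/mol and +6.3 kcal/mol; this step, one of those counted, lies inside that span. Given a further step of the class, its reaction energy at B3LYP-D3(BJ)/def2-SVP plus 5.4 kcal/mol stands for the one at B3LYP-D3(BJ)/def2-TZVP, usually to within 1.0 kcal/mol (how far that span reaches from its median); what the margin covers is the shift's spread among the counted steps, not the error of either level. Applied to this step, the rule turns -46.2 kcal/mol into -40.8 kcal/mol (plus 5.4 kcal/mol); at B3LYP-D3(BJ)/def2-TZVP the calculation gives -40.5 kcal/mol; the two values lie 0.3 kcal/mol apart, inside the margin; if the 5.4 kcal/mol is left out, the gap comes to 5.7 kcal/mol.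

How often such an estimate holds was counted on some computed cases of the class; for further cases it may hold less often.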